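Student: If this five-membered ring splits into an alkyne and a three-membered ring, which bond goes when, and how high is the climb?

Let us begin with what the drawing tells us. The reactant is `N[c:6]1[cH:7][c:2](=O)[nH][nH:9]1`, a ring of five atoms. C6 carries an amino group and is bonded to the ring nitrogen N9, which bears a hydrogen. C7 carries a hydrogen and sits between C6 and C2. C2 carries the carbonyl oxygen and is bonded to the other ring nitrogen, which in turn is bonded to N9. The products are `N[C:6]#[CH:7]` and `O=[C:2]1N[NH:9]1`. To get there, N9-C6 breaks, C2-C7 breaks, and N9-C2 forms, so that C2 and the two nitrogens make a ring of three atoms while C6 and C7 depart with the amino group. The four reacting atoms N9, C6, C7 and C2 form a ring of four atoms in the transition state.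

What would one guess from the structures alone? The forecaster reasoned that both products should be costly to make, since the conjugated ring would be given up for a small ring and an alkyne bearing an amino group. It reasoned that the transition state should therefore lie close to the products, and it expected a very high barrier. The forecaster thought that N9-C6 would give way ahead of the closure, because the amino group could push electron density toward C6 as that bond stretches. It pictured N9 swinging toward C2 only afterwards, so that the path would run as an opening and then a closure with expulsion of the alkyne.

Now to the calculation, with two conventions for what comes: the level is B3LYP-D3(BJ)/def2-SVP in the gas phase and the energies are given in electronic energy, unless something else is named; a barrier is counted from the minimum at the reactant end of the path. Also, the bond orders are of Wiberg's kind, in the IAO basis and the charges are IAO charges.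

Walk along the path from the reactant end and look in the middle at the three bonds around N9 and C2. In the calculation, 50% into the stretch of the path in which the bonds change, the electronic energy at B3LYP-D3(BJ)/def2-SVP in the gas phase stands at 105.1 kcal/mol above the minimum at the reactant end of the path; N9-C2 is 1.86 Å long (bond order 0.33), C2-C7 is 1.54 Å long (0.87), N9-C6 is 2.23 Å long (0.38).

Where does the top of the path lie? In the calculation the transition state comes at 64% of the stretch of the path in which the bonds change. The climb to it comes out as a barrier of 116.4 kcal/mol in electronic energy above the minimum at the reactant end of the path at B3LYP-D3(BJ)/def2-SVP in the gas phase. On the same geometries the calculation also gives a barrier of 114.9 kcal/mol in electronic energy above the minimum at the reactant end of the path at ωB97M-V/def2-TZVP//B3LYP-D3(BJ)/def2-SVP in the gas phase. On the height, the blind forecast of 75.0 kcal/mol for the barrier in electronic energy above the minimum at the reactant end of the path at B3LYP-D3(BJ)/def2-SVP in the gas phase came out 41.4 kcal/mol too low. On the position, the blind forecast that the transition state would be late holds: judged by how far the bond changes have come, the transition state is late.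

Beyond the top, the bond to watch is C2-C7, the link that still ties the two fragments. In the calculation, 74% into the stretch of the path in which the bonds change, the electronic energy at B3LYP-D3(BJ)/def2-SVP in the gas phase stands at 114.4 kcal/mol above the minimum at the reactant end of the path; N9-C2 is 1.49 Å long (bond order 0.82), C2-C7 is 1.67 Å long (0.66), N9-C6 is 2.55 Å long (0.03).

Do the bonds change one after the other? For the two breaking bonds the calculation finds that along the path N9-C6 changes before C2-C7. For the closing bond and C2-C7, along the path N9-C2 changes before C2-C7. On the sequence: the blind forecast that N9-C6 would change before N9-C2 along the path has the numbers leaning for it: they put N9-C6 ahead, though not by enough on every measure for a firm call. On the shape of the path as a whole, the forecast that the path would run in two stages does not hold: the path runs in one stage.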